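Bonds to make in `CC[N+:4]#[C-:2].CO[c:5]1[n:11][n:7][c:10](OC)[n:9][n:6]1>>CC/[N:4]=[C:2]1\[C@@:5]2(OC)[N:11]=[N:7][C@:10]1(OC)[N:9]=[N:6]2`: C2-C5 and C2-C10, both from the isocyanide carbon C2 to the two ring carbons of the tetrazine, and as drawn no bond breaks. C5 and C10 are then linked by three bridges: C2 alone, N11 with N7, and N6 with N9. The methoxy groups stay on C5 and C10, and the ethyl group stays on N4. C2-N4 is drawn as a triple bond on the left and as a double bond on the right. C5-N6, C5-N11, N9-C10 and C10-N7 all drop to a single bond. N6-N9 and N7-N11 both rise to a double bond.

The step drawn here, read from left to right, is a [4+1] cycloaddition of an isocyanide to a 1,2,4,5-tetrazine.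

Geometry: the saddle point and the minima on both sides were optimised at B3LYP-D3(BJ)/def2-SVP, and every other level here is a single point on those geometries. Open questions for later me: how high is the barrier at the geometry's own level, what does each single point give for this saddle point, and what becomes of the reaction energy? How far from the reference does each single point land?

What follows is electronic energy at B3LYP-D3(BJ)/def2-SVP in the gas phase, with each barrier counted from the separated molecules, wherever nothing else is named. For this saddle point the calculation has a barrier of 17.7 kcal/mol at B3LYP-D3(BJ)/def2-SVP in the gas phase, in electronic energy, above the separated molecules. Start with the single point that changes the basis set alone, which gives a barrier of 21.4 kcal/mol at B3LYP-D3(BJ)/def2-TZVP//B3LYP-D3(BJ)/def2-SVP in the gas phase, in electronic energy, above the separated molecules. A different functional on that same basis set brings a barrier of 14.9 kcal/mol at PBE0-D3(BJ)/def2-TZVP//B3LYP-D3(BJ)/def2-SVP in the gas phase, in electronic energy, above the separated molecules. A third functional, on a basis set new to these notes, comes out with a barrier of 20.6 kcal/mol at ωB97X-D/6-311+G(d,p)//B3LYP-D3(BJ)/def2-SVP in the gas phase, in electronic energy, above the separated molecules. That third functional on its other basis set carries a barrier of 22.6 kcal/mol at ωB97X-D/def2-TZVP//B3LYP-D3(BJ)/def2-SVP in the gas phase, in electronic energy, above the separated molecules.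

Now the two ends of the step, the bridged product against the isocyanide and the tetrazine. The reference entry is a 3.9 kcal/mol reaction energy at B3LYP-D3(BJ)/def2-SVP in the gas phase, in electronic energy, between the separate, relaxed molecules of the two sides. Changing the basis set alone, I get an 8.5 kcal/mol reaction energy at B3LYP-D3(BJ)/def2-TZVP//B3LYP-D3(BJ)/def2-SVP in the gas phase, in electronic energy, between the separate, relaxed molecules of the two sides. The second functional stands at a -1.6 kcal/mol reaction energy at PBE0-D3(BJ)/def2-TZVP//B3LYP-D3(BJ)/def2-SVP in the gas phase, in electronic energy, between the separate, relaxed molecules of the two sides. Next in the list comes a 1.8 kcal/mol reaction energy at ωB97X-D/6-311+G(d,p)//B3LYP-D3(BJ)/def2-SVP in the gas phase, in electronic energy, between the separate, relaxed molecules of the two sides. The list closes with a 5.0 kcal/mol reaction energy at ωB97X-D/def2-TZVP//B3LYP-D3(BJ)/def2-SVP in the gas phase, in electronic energy, between the separate, relaxed molecules of the two sides.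

Back to the saddle point, for the distance of each single point from the reference, in the same sequence. Basis set alone: with B3LYP-D3(BJ)/def2-SVP as the reference, B3LYP-D3(BJ)/def2-TZVP//B3LYP-D3(BJ)/def2-SVP gives a barrier, counted from the separated molecules, that is 3.7 kcal/mol higher, in electronic energy in the gas phase. For the second functional, with B3LYP-D3(BJ)/def2-SVP as the reference, PBE0-D3(BJ)/def2-TZVP//B3LYP-D3(BJ)/def2-SVP gives a barrier, counted from the separated molecules, that is 2.8 kcal/mol lower, in electronic energy in the gas phase. On to the third functional, where with B3LYP-D3(BJ)/def2-SVP as the reference, ωB97X-D/6-311+G(d,p)//B3LYP-D3(BJ)/def2-SVP gives a barrier, counted from the separated molecules, that is 2.9 kcal/mol higher, in electronic energy in the gas phase. Its remaining basis set is the last entry: with B3LYP-D3(BJ)/def2-SVP as the reference, ωB97X-D/def2-TZVP//B3LYP-D3(BJ)/def2-SVP gives a barrier, counted from the separated molecules, that is 4.9 kcal/mol higher, in electronic energy in the gas phase.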